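`CC[CH:9]=[N+:3]=[N-:8].CS[CH:2]=[CH2:6]`

What becomes of diazopropane and methyl vinyl sulfide when they meet, and how high is the barrier on the way there?

Start with the groups on the atoms that will react. In the diazo partner the carbon C9 carries an ethyl group and one hydrogen, and it is joined to N3, which is joined in turn to the terminal N8. As drawn, N3 bears a formal positive charge and N8 a formal negative one, and the chain C9, N3, N8 is held by double bonds. In the other partner C2 and C6 are the two carbons of the alkene: C2 carries one hydrogen and the methylthio group, attached through its sulfur atom, and C6 is a methylene end. Now write the whole change down, with those labels on the atoms: `CC[CH:9]=[N+:3]=[N-:8].CS[CH:2]=[CH2:6]>>CC[C@@H:9]1[N:3]=[N:8][CH2:6][C@H:2]1SC`.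

Read the product from the labels. C9 is now bonded to C2, and N8 is bonded to C6. Walk round from C9 and you pass N3, N8, C6 and C2 and arrive back at C9, so the product is a five-membered ring holding two adjacent nitrogens. Two bonds form, C9-C2 and N8-C6. C9-N3 drops to a single bond, and C2-C6 drops to a single bond. The ethyl group stays on C9 and the methylthio group stays on C2. These two groups now stand on neighbouring ring carbons, and the methylene carbon C6 is bonded to nitrogen. The formal charges of the chain are gone from the drawn product, which keeps a double bond between the two nitrogens. C9 and C2 are both stereocentres in the product as drawn.

All of this belongs to the same step. At the saddle point the reacting atoms form a ring of five atoms: the three of the chain and the two of the alkene. How high that saddle point stands is a question for the calculation.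

No structure was relaxed in a solvent: each number there rests on single points at the gas-phase geometries and is set against the gas phase; energies are electronic, at B3LYP-D3(BJ)/def2-SVP, the barrier counted from the complex of the two partners; 0.5 kcal/mol or less counts as about the same. For this step the calculation finds a barrier of 19.1 kcal/mol in the gas phase. In acetonitrile the conductor-like model lowers the barrier by 0.7 kcal/mol and SMD lowers it by 1.0 kcal/mol. In toluene the conductor-like model lowers the barrier by 0.3 kcal/mol and SMD lowers it by 0.4 kcal/mol: both count as about the same as in the gas phase. Acetonitrile and toluene leave the barrier about where the other does, 0.4 kcal/mol apart, both in the conductor-like model. By charge is meant the IAO charge. The labelled atoms are C9, N3 and N8 of the diazo chain and C2 and C6 of the alkene; at them C9-C2 and N8-C6 form, C9-N3 drops to a single bond, C2-C6 drops to a single bond, and N3-N8 is drawn double on both sides. At the transition state the labelled atoms bear 0.32 e less charge, signs aside, than at the reactant end of the path. In every 100 steps computed alike whose labelled atoms bear over 0.10 e less charge, signs aside, at the transition state, acetonitrile in the conductor-like model lowers the barrier in 31, raises it in 33 and leaves it about the same in 36: this step belongs to the 31 with the lower barrier; in SMD acetonitrile lowers this step's barrier.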